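Let us put the two structures up and read them as drawn. The reactant is `C=[C:3]([C:9]#[C:8]OC)[OH:5]`. C3 carries a terminal methylene group by a double bond, the hydroxyl oxygen O5, and a single bond to C9. C9 is triply bonded to C8, and C8 bears the methoxy group. The product is `C=[C:3]=[C:9](/[C-:8]=[O+]\C)[OH:5]`. There the hydroxyl group sits on C9, C3 is doubly bonded on both sides, and C8 is drawn with a negative charge next to a positively charged methoxy oxygen.

What has to happen, then? O5-C9 forms. C3-O5 breaks. C3-C9 rises to a double bond. The triple bond C8-C9 is drawn single in the product, and the bond from C8 to the methoxy oxygen rises to a double bond. At the saddle point O5, C3 and C9 make a ring of three atoms, and C8 stands outside that ring.

Before any number goes on the board, we have a blind forecast made from the structures alone. The forecaster reasoned that an ordinary enyne would be traded for an allene plus a divalent carbon propped up only by its methoxy neighbour. It reasoned that the product should therefore lie high above the reactant. From that the forecaster concluded that the transition state should look like the product. The forecaster pictured the migrating oxygen as bridging the two carbons, so that making and breaking would go in concert, with neither bond preceding the other. The forecaster thought that the methoxy group and the lone pairs of the hydroxyl oxygen could help, but that neither could make the step cheap. It expected a single stage and named a value for the barrier.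

Now we walk along the path, and we need two conventions. For the energies, what follows is electronic energy at B3LYP-D3(BJ)/def2-SVP in the gas phase wherever nothing else is named, with each barrier counted from the minimum at the reactant end of the path. For the bonds, by bond order is meant the Wiberg bond order in the IAO basis, by charge the IAO charge.

We begin near the reactant end and look at where O5 stands relative to its two carbons: at 2% of the stretch of the path in which the bonds change the electronic energy at B3LYP-D3(BJ)/def2-SVP in the gas phase is 32.4 kcal/mol above the minimum at the reactant end of the path, with O5-C9 at 2.16 Å (bond order 0.06), C3-O5 at 1.39 Å (0.98).

Where on the way does the top come? In the calculation the transition state comes at 68% of the stretch of the path in which the bonds change. Its height comes out as a barrier of 87.4 kcal/mol in electronic energy above the minimum at the reactant end of the path at B3LYP-D3(BJ)/def2-SVP in the gas phase. A second functional on the same geometry yields a barrier of 87.6 kcal/mol in electronic energy above the minimum at the reactant end of the path at ωB97M-V/def2-TZVP//B3LYP-D3(BJ)/def2-SVP in the gas phase.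

Next we look beyond the saddle point, again at the two bonds to O5: at 76% of the stretch of the path in which the bonds change the electronic energy at B3LYP-D3(BJ)/def2-SVP in the gas phase is 85.4 kcal/mol above the minimum at the reactant end of the path, with O5-C9 at 1.52 Å (bond order 0.77), C3-O5 at 1.87 Å (0.38).

How far along is each of these bonds when it reaches its midpoint? For the new bond, O5-C9 is half changed at 57% of the stretch of the path in which the bonds change. For the old one, C3-O5 is half changed at 65% of that stretch.

That leaves the forecast to be checked, item by item. On the height: the blind forecast of 55.0 kcal/mol for the barrier in electronic energy above the minimum at the reactant end of the path at B3LYP-D3(BJ)/def2-SVP in the gas phase lies 32.4 kcal/mol under the calculated value. The blind forecast that the path would run in one stage holds: the path runs in one stage. As to where the saddle point sits, the forecast that the transition state would be late holds: judged by how far the bond changes have come, the transition state is late. Turning to the sequence of the two bonds to oxygen, the forecast that the two bonds would change together along the path has the numbers leaning against it: they put O5-C9 ahead of C3-O5, though not by enough on every measure for a firm call.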